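Notes to self on one ring opening, forecast against calculation. On seeing `COC(OC)[C@@H:5]1[CH2:3][O:2][O:1][O:7]1`, the forecaster thought of a five-membered ring with three oxygens in a row that would come apart in a single cycloreversion. As drawn, the ring atoms are C5, O7, O1, O2 and C3, and C5 carries the dimethoxymethyl group while C3 is a plain methylene. The whole step is `COC(OC)[C@H:5]1[O:7][O:1][O:2][CH2:3]1>>[O:2]=[CH2:3].COC(OC)/[CH:5]=[O+:7]\[O-:1]`. Two ring bonds are cut: C5-C3 breaks and O1-O2 breaks. That leaves `[CH2:3]=[O:2]` from C3 and O2, and `COC(/[CH:5]=[O+:7]\[O-:1])OC` from C5, O7 and O1.

The forecaster reasoned that the oxygen-oxygen link is the weaker of the two bonds and would stretch further by the top of the path. It expected the carbon-carbon bond to be the stronger one, so that its separation should stay below the oxygen-oxygen separation at the transition state. The forecaster argued that the weak peroxide link would keep the climb moderate. It reasoned that the substituted carbon could take up the developing carbonyl oxide character, which should keep the climb under that of an unsubstituted ring. The forecaster judged the step to be close to thermoneutral, since two sigma bonds would be traded for two pi-type interactions. From that balance it concluded that the transition state should sit midway along the path.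

Now the calculation, geometry to begin with. The starting ring has C5-C3 measuring 1.56 Å at the reactant end of the path and O1-O2 measuring 1.43 Å. The optimised saddle point carries a single imaginary frequency of 419i cm-1. There the carbon-carbon contact appears as C5-C3 measuring 1.91 Å at the transition state. On that distance, the forecast of 2.05 Å for C5-C3 was 0.14 Å too long, which counts as a hit. The peroxide contact comes next, with O1-O2 measuring 2.17 Å. The forecast of 2.20 Å for O1-O2 was 0.03 Å too long, which counts as a hit.

A note on how the motion at the saddle point is shared out: of the stretching of the two breaking bonds in the imaginary mode, C5-C3 makes up 82%, and of the stretching of the two breaking bonds in the imaginary mode, O1-O2 makes up 18%.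

Lengths alone do not tell how much bonding remains, so I want bond orders as well. For my own bookkeeping: by bond order is meant the Wiberg bond order in the IAO basis, by charge the IAO charge, at B3LYP-D3(BJ)/def2-SVP. The two breaking bonds show up as C5-C3 with a bond order of 0.49 at the transition state and O1-O2 with a bond order of 0.31. The two bonds that pick up bonding are C5-O7 with a bond order of 1.20 and O2-C3 with a bond order of 1.53. Put as progress, C5-C3 has covered 49% of the way to its product bond order, whereas O1-O2 has covered 68% of the way to its product bond order. Worth writing down too: on average the two breaking bonds stand at 59% of their change in bond order. As for where the saddle point lies on the path, the blind forecast that the transition state would be central holds: the saddle point is central.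

Charges on the two oxygens that part, reactant beside saddle point. O1 goes from a charge of -0.05 e on O1 at the reactant end of the path to a charge of -0.23 e on O1 at the transition state. O2 goes from a charge of -0.20 e on O2 at the reactant end of the path to a charge of -0.35 e on O2 at the transition state.

Energies come at the end. Convention for these notes: the level is ωB97M-V/def2-TZVP//B3LYP-D3(BJ)/def2-SVP in the gas phase and the energies are given in electronic energy, unless something else is named; a barrier is counted from the reactant at its lowest located minimum. For the two sides of the step, the calculation finds a reaction energy in electronic energy between the separate, relaxed molecules of the two sides at ωB97M-V/def2-TZVP//B3LYP-D3(BJ)/def2-SVP in the gas phase that comes to 11.6 kcal/mol. At this level, and counted to the separate fragments, the step is more uphill than the forecaster's guess of close to thermoneutral. The climb to the saddle point comes out as a 28.9 kcal/mol barrier in electronic energy above the reactant at its lowest located minimum at ωB97M-V/def2-TZVP//B3LYP-D3(BJ)/def2-SVP in the gas phase. Concerning that height, the blind forecast of 17.0 kcal/mol for the barrier in electronic energy above the reactant at its lowest located minimum at ωB97M-V/def2-TZVP//B3LYP-D3(BJ)/def2-SVP in the gas phase was 11.9 kcal/mol too low. ωB97M-V/def2-TZVP puts the barriers of this class too high, and here B3LYP-D3(BJ)/def2-SVP happens to be the better guide: in the gas phase it gives this step an electronic barrier of 19.7 kcal/mol above the reactant at its lowest located minimum.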